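The forecaster thought at once of a ring contraction. The reactant `C[c:8]1[n:2][cH:3][c:1](N)[nH:9]1` is a five-membered ring holding two nitrogen atoms, and the product `[H]/N=C(\N)C1N=C1C` holds a three-membered ring with a side chain of carbon and two nitrogen atoms hanging from it.

Which atoms move? C8 carries the methyl group and stands between N2 and N9 in the reactant. The bond N9-C8 breaks, and C8-C3 forms, so the small ring is made of C8, N2 and C3. C1 keeps its amino group and ends outside the ring, still joined to N9 and to C3.

How high should the climb be? The forecaster reasoned that the five-membered ring would give up its delocalisation over all ring atoms. It thought that the small unsaturated ring would be costly to build, and that the side chain would give little back. The forecaster judged that the methyl group on C8 and the amino group on C1 could help somewhat, but that neither could make up for the cost. A very high barrier was therefore expected.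

Where should the saddle point lie? The forecaster argued that the product would stand far above the reactant, so that the transition state should look like the product. The new bond was expected to be already fairly short there, and the breaking bond was expected to be somewhat longer than the new one.

Now to the optimised geometry, beginning with the new bond. The reacting atoms form a ring of four atoms at the saddle point, and the calculation finds C8-C3 measuring 1.87 Å at the transition state. The forecast of 1.95 Å for C8-C3 was 0.08 Å too long, which counts as a hit. For scale, the finished small ring has C8-C3 measuring 1.45 Å at the product end of the path.

What of the bond that opens? It starts with N9-C8 measuring 1.38 Å at the reactant end of the path. The saddle point shows N9-C8 measuring 2.03 Å at the transition state. On this distance, the forecast of 2.05 Å for N9-C8 was 0.02 Å too long, which counts as a hit.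

How far have the two bonds changed? A convention is needed here: by bond order is meant the Wiberg bond order in the IAO basis, by charge the IAO charge, at B3LYP-D3(BJ)/def2-SVP. In the computed structure there is a bond order of 0.40 for C8-C3 at the transition state and a bond order of 0.37 for N9-C8. Counted as progress, C8-C3 has covered 40% of the way to its product bond order, while N9-C8 has covered 71% of the way to its product bond order. As for the sequence, along the path C8-C3 lags behind N9-C8. The motion across the top has a single imaginary frequency of 718i cm-1, and C8-C3 makes up 77% of the stretching of the two forming and breaking bonds in the imaginary mode.

Where does that place the saddle point along the path? The two forming and breaking bonds have made 55% of their change in bond order on average at the transition state. The blind forecast that the transition state would be late does not hold: this is a central transition state.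

What happens to the charges on the atoms that part? N9 begins with a charge of -0.25 e on N9 at the reactant end of the path and C8 with a charge of 0.19 e on C8. The saddle point carries a charge of -0.55 e on N9 at the transition state and a charge of 0.33 e on C8.

The energies remain. One convention covers them: unless something else is named, an energy here is an electronic energy at ωB97M-V/def2-TZVP on geometries from B3LYP-D3(BJ)/def2-SVP in the gas phase, and a barrier is counted from the minimum at the reactant end of the path. The two ends of the path are separated by a reaction energy in electronic energy between the minima at the two ends of the path at ωB97M-V/def2-TZVP//B3LYP-D3(BJ)/def2-SVP in the gas phase that comes to 41.4 kcal/mol. The climb itself comes out as a barrier of 90.8 kcal/mol in electronic energy above the minimum at the reactant end of the path at ωB97M-V/def2-TZVP//B3LYP-D3(BJ)/def2-SVP in the gas phase. The blind forecast of 68.0 kcal/mol for the barrier in electronic energy above the minimum at the reactant end of the path at ωB97M-V/def2-TZVP//B3LYP-D3(BJ)/def2-SVP in the gas phase was 22.8 kcal/mol too low.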